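Notes to self, the fluoroaryl pair. Same in both reactions: a four-membered lactone ring, with an ethyl group and an aryl ring on one ring carbon and a methylene between that carbon and the carbonyl carbon. Drawn for the 4-fluorophenyl member: `CC[C@:7]1(c2ccc(F)cc2)[CH2:8][C:2](=O)[O:9]1>>CC[C:7](c1ccc(F)cc1)=[CH2:8].O=[C:2]=[O:9]`. The 3,5-difluorophenyl member starts from `CC[C@@:7]1(c2cc(F)cc(F)c2)[CH2:8][C:2](=O)[O:9]1`, with the same numbering. Reading the labels: C7 carries the ethyl group and the aryl ring, C8 is the methylene, C2 the carbonyl carbon, O9 the ring oxygen. C8-C2 breaks and C7-O9 breaks. C8-C7 rises to a double bond, and O9-C2 rises to a double bond. The ring comes apart into an alkene and carbon dioxide.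

The one change is the group on C7, an atom that loses a bond: the aryl ring stands directly on a reacting atom. The fluorine atoms sit out on that ring, away from the reacting atoms. The 4-fluorophenyl ring carries one fluorine, the 3,5-difluorophenyl ring carries two. Open questions: what does this change do to the barrier? What does each transition state look like at C7, and at C8, C2 and O9? Where does each step end?

One convention first: the level is ωB97M-V/def2-TZVP//B3LYP-D3(BJ)/def2-SVP in the gas phase and the energies are given in electronic energy, unless something else is named; a barrier is counted from the reactant at its lowest located minimum. For the barrier, going from the 3,5-difluorophenyl member to the 4-fluorophenyl member lowers the barrier in electronic energy above the reactant at its lowest located minimum at ωB97M-V/def2-TZVP//B3LYP-D3(BJ)/def2-SVP in the gas phase by 2.5 kcal/mol, from 40.2 kcal/mol to 37.7 kcal/mol.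

Now the transition states. By bond order is meant the Wiberg bond order in the IAO basis, by charge the IAO charge, at B3LYP-D3(BJ)/def2-SVP. The bond to ask about next is C7-O9, the one on the carbon that carries the aryl ring, and the comparison inside each member is with C8-C2. In the calculation, at the transition state of the 4-fluorophenyl member, C7-O9 is further along than C8-C2. Now the 3,5-difluorophenyl member: at the transition state of the 3,5-difluorophenyl member, C8-C2 is less advanced than C7-O9.

Do the shares of bond change and the charges on the four reacting atoms differ between the members? Side by side, the two members are about the same in the share of its change in bond order that C8-C2 has made, the share of its change in bond order that C7-O9 has made, the charge on C8, the charge on C7, the charge on O9 and the charge on C2, all at the transition state. And where on the path does the saddle point sit? Computed, the transition state is central in both members.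

Then the end of the step, with the alkene and carbon dioxide apart: the reaction energy in electronic energy between the separate, relaxed molecules of the two sides at ωB97M-V/def2-TZVP//B3LYP-D3(BJ)/def2-SVP in the gas phase for the 3,5-difluorophenyl member, -6.5 kcal/mol, and that for the 4-fluorophenyl member, -6.1 kcal/mol, are about the same. One last look at the two barriers, to set beside the gap noted above: the barrier in electronic energy above the reactant at its lowest located minimum at B3LYP-D3(BJ)/def2-SVP in the gas phase for the 3,5-difluorophenyl member, 34.0 kcal/mol, is higher than that for the 4-fluorophenyl member, 31.1 kcal/mol.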